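In `C/[CH:7]=[CH:2]/[CH:1]=[CH:6]/Cl.C1CC([CH:9]=[O:5])C1>>C[C@H:7]1[CH:2]=[CH:1][C@@H:6](Cl)[O:5][C@@H:9]1C1CCC1`, C6 carries a chlorine atom, C7 carries a methyl group, and C9, the aldehyde carbon, carries a cyclobutyl ring. The step drawn here, read from left to right, is a hetero-Diels-Alder reaction of a diene with a heterodienophile. Two bonds form, C7-C9 and C6-O5, and a ring of six atoms closes through C7, C2, C1, C6, O5 and C9. C9-O5 drops to a single bond, as do C7-C2 and C1-C6, and C2-C1 rises to a double bond. The transition state is exo, with cyclobutyl as the reference group.

This one saddle point has one structure, yet what number is its barrier? Which kind of energy is being quoted, and from which zero is the count made?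

Here the level is ωB97M-V/def2-TZVP//B3LYP-D3(BJ)/def2-SVP in the gas phase, energies are told in electronic energy and a barrier is measured from the separated molecules, save where something else is named. The calculation finds a barrier that comes to 26.5 kcal/mol above the separated molecules, in electronic energy at ωB97M-V/def2-TZVP//B3LYP-D3(BJ)/def2-SVP in the gas phase. Zero-point energy comes next, with a barrier that comes to 28.6 kcal/mol above the separated molecules, in electronic energy with zero-point energy at ωB97M-V/def2-TZVP//B3LYP-D3(BJ)/def2-SVP in the gas phase. Enthalpy then brings a barrier that comes to 27.5 kcal/mol above the separated molecules, in enthalpy at ωB97M-V/def2-TZVP//B3LYP-D3(BJ)/def2-SVP in the gas phase. The free energy of activation is the difference in Gibbs free energy between the transition state and the reactants in their standard state, the quantity that enters the rate of a step. For this quantity the computed value is a barrier that comes to 42.4 kcal/mol above the separated molecules, in free energy (harmonic, 1 atm) at ωB97M-V/def2-TZVP//B3LYP-D3(BJ)/def2-SVP in the gas phase. The treatment of low modes is a further choice, and it yields a barrier that comes to 42.9 kcal/mol above the separated molecules, in free energy (low modes after Grimme, 1 atm) at ωB97M-V/def2-TZVP//B3LYP-D3(BJ)/def2-SVP in the gas phase. The standard state is another choice, which gives a barrier that comes to 40.5 kcal/mol above the separated molecules, in free energy (harmonic, 1 M) at ωB97M-V/def2-TZVP//B3LYP-D3(BJ)/def2-SVP in the gas phase. With both choices made, the calculation arrives at a barrier that comes to 41.0 kcal/mol above the separated molecules, in free energy (low modes after Grimme, 1 M) at ωB97M-V/def2-TZVP//B3LYP-D3(BJ)/def2-SVP in the gas phase.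

From where is the barrier counted? Everything so far starts at the separated molecules. The other zero is the complex of the two partners, the minimum at the reactant end of the path. From this complex the calculation has a barrier that comes to 27.0 kcal/mol above the complex of the two partners, in electronic energy at ωB97M-V/def2-TZVP//B3LYP-D3(BJ)/def2-SVP in the gas phase. The free energy from the same complex appears as a barrier that comes to 32.3 kcal/mol above the complex of the two partners, in free energy (harmonic, 1 atm) at ωB97M-V/def2-TZVP//B3LYP-D3(BJ)/def2-SVP in the gas phase.

How far apart do the two zeros lie? Counted from the complex of the two partners the barrier in electronic energy at B3LYP-D3(BJ)/def2-SVP in the gas phase is 1.4 kcal/mol higher than counted from the separated molecules. One caution: in a basis of this size each partner borrows the other's basis functions once the two are close, which lowers the complex and the transition state by a few kcal/mol against the separated molecules (basis-set superposition).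

Where does the step lead? The product `C[C@H:7]1[CH:2]=[CH:1][C@@H:6](Cl)[O:5][C@@H:9]1C1CCC1` holds the chlorine atom on C6, the methyl group on C7 and the cyclobutyl ring on C9. The step ends with a -30.9 kcal/mol reaction energy between the minima at the two ends of the path, in electronic energy at ωB97M-V/def2-TZVP//B3LYP-D3(BJ)/def2-SVP in the gas phase. The path also has a -29.2 kcal/mol reaction energy between the minima at the two ends of the path, in electronic energy at B3LYP-D3(BJ)/def2-SVP in the gas phase.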